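In `C=C[N:2]=[N+:8]=[N-:4].CCOC(=O)C[C:1]#[CH:6]>>C=C[n:2]1[n:8][n:4][cH:6][c:1]1CC(=O)OCC` the bonds to be made are N2-C1 and N4-C6. The step drawn here, read from left to right, is a 1,3-dipolar cycloaddition of an azide to an alkyne.

What are the two molecules on the left? One is `C=C[N:2]=[N+:8]=[N-:4]`, an azide with the nitrogen chain N2, N8, N4, in which N8 carries the formal positive charge and N4 the formal negative one. The other is `[CH:6]#[C:1]CC(=O)OCC`, an ethyl ester with a terminal alkyne in its acid part, and C1 and C6 are the two alkyne carbons.

What sits at the reacting atoms? N2 bears a vinyl group, and N4 bears no substituent. C6 bears one hydrogen. C1 bears a methylene group, which is attached to the carbonyl carbon of the ester.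

What stands on the right? The product `C=Cn1nncc1CC(=O)OCC` is a triazole. Its ring is five-membered, with three nitrogens and two carbons, and the drawing gives it no formal charges.

Which bonds are gone? The triple bond between C1 and C6 is absent on the right, where C1-C6 is a ring bond. N8-N4 is a ring bond as well, and no two bonded atoms come apart.

Where do the groups stand in the ring? The vinyl group on N2 and the methylene group on C1 stand on adjacent ring atoms.

Both levels are run on one set of geometries, from B3LYP-D3(BJ)/def2-SVP; the energies are electronic, in the gas phase; by reaction energy is meant the difference between the separate, relaxed molecules of the two sides. The reaction energy of this step is -74.0 kcal/mol at B3LYP-D3(BJ)/def2-SVP, -66.2 kcal/mol at B3LYP-D3(BJ)/def2-TZVP; that is a shift of +7.8 kcal/mol. Over 427 counted steps of this class, the median shift is +8.2 kcal/mol, with eight of ten between +7.1 kcal/mol and +9.3 kcal/mol; this step, one of those counted, lies inside that span. With a further step of this class in hand, add 8.2 kcal/mol to the value at B3LYP-D3(BJ)/def2-SVP, and the result estimates its reaction energy at B3LYP-D3(BJ)/def2-TZVP, usually to within 1.1 kcal/mol, as far as that span reaches from the median; it is the shift's spread that the margin measures: how near either level comes to the true value is another matter. Applied to this step, the rule turns -74.0 kcal/mol into -65.8 kcal/mol (plus 8.2 kcal/mol); the value computed at B3LYP-D3(BJ)/def2-TZVP is -66.2 kcal/mol; the difference, 0.4 kcal/mol, is inside the margin.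

How often such an estimate holds was counted on some computed cases of the class; for further cases it may hold less often.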